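Which groups sit on the reacting atoms in `C[n:4]1[n:9][n:2][c:1](-c2ccc(C#N)cc2)[n:8]1>>C[N-:4][N+:8]#[C:1]c1ccc(C#N)cc1.[N:9]#[N:2]`?

The step drawn here, read from left to right, is a loss of dinitrogen from a 2-substituted tetrazole to a nitrile imine.

A methyl group stands on N4, and C1 carries a phenyl ring with a cyano group para to C1. N2, N8 and N9 bear no substituent.

How is the ring built? The tetrazole ring has five members: one carbon and four nitrogens. Going round it, C1 is bonded to N2, N2 to N9, N9 to N4, N4 to N8, and N8 back to C1.

Which bonds break? C1-N2 breaks and N4-N9 breaks. N2 and N9 leave the ring as one molecule of dinitrogen, and the ring is open.

What do the drawn products hold? N9-N2 ends as the triple bond of dinitrogen. C1-N8 ends as a triple bond in the open chain, which runs from C1 through N8 to N4. In that chain N8 has a formal positive charge and N4 a formal negative charge; the reactant is drawn with no formal charges.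

The level is B3LYP-D3(BJ)/def2-SVP throughout, and the kind of energy is electronic; no structure was relaxed in a solvent model: each such model acts on the gas-phase geometries as they are; as its zero a barrier has the reactant at its lowest located minimum.

For this step the calculation gives a barrier of 44.2 kcal/mol in the gas phase and of 45.9 kcal/mol in a conductor-like polarizable continuum model of toluene, a shift of +1.7 kcal/mol with the change of medium.

Across the 274 steps counted in this class, the median shift of the barrier is +1.7 kcal/mol; eight of ten lie between +0.6 kcal/mol and +2.0 kcal/mol; this step is one of the counted; it lies within that span.

If a further step of this class is in question, the class's rule gives that step's barrier in the conductor-like model of toluene as the one in the gas phase plus 1.7 kcal/mol; the margin on that is 1.1 kcal/mol, the farthest that the span runs from its median; what the margin covers is the shift's spread among the counted steps, not a model's error; more than half of the median shift is margin here (1.1 kcal/mol of 1.7 kcal/mol): the direction carries to a further step, the size much less so.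

Put to this step, the rule gives 44.2 kcal/mol plus 1.7 kcal/mol, or 45.9 kcal/mol: to the tenth the barrier computed in the conductor-like model of toluene; the barrier in the gas phase, left as it is, lies 1.7 kcal/mol from the value computed in the conductor-like model of toluene.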